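What has to happen to the bonds in `COC(=O)c1ccc([C@:7]2(C)[CH2:4][C:8](=O)[O:3]2)cc1>>COC(=O)c1ccc([C:7](C)=[CH2:4])cc1.O=[C:8]=[O:3]`, atom by atom?

Two bonds have to break, C4-C8 and C7-O3, and the remaining two ring bonds, C4-C7 and O3-C8, stay in place as connections between their atoms.

The step drawn here, read from left to right, is a loss of carbon dioxide from a beta-lactone ([2+2] cycloreversion to an alkene).

The left side holds a single molecule, built on a four-membered ring of C7, C4, C8 and O3, in which C4-C8 and C7-O3 stand opposite each other. C8 is the carbonyl carbon of the lactone, with a further oxygen double-bonded to it outside the ring. O3 is the ring oxygen, and C4 is a methylene group. C7 is a quaternary carbon: beyond its two ring bonds it bears a methyl group and a benzene ring, and that benzene ring carries a methyl ester para to C7. C7 is also the one stereocentre of the drawing, with its configuration marked on the left side.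

The right side holds two molecules. C4-C7 rises to a double bond, which gives the alkene `[CH2:4]=[C:7](C)c1ccc(C(=O)OC)cc1`, with C4 as its methylene end and C7 as the alkene carbon that holds the methyl group and the benzene ring. C7 carries no stereo mark on this side. O3-C8 rises to a double bond, and C8 with its two oxygens makes up the second molecule, carbon dioxide, `O=C=O`.

Each reaction energy is the difference between the separate, relaxed molecules of the two sides: what the product side has, less what the reactant side has; in this class one molecule becomes two; the level is B3LYP-D3(BJ)/def2-SVP in the gas phase, for geometries and harmonic frequencies too; free energies are for ideal gases at 298.15 K, each species at 1 atm. This step has an electronic reaction energy of -8.7 kcal/mol; in free energy it stands at -22.0 kcal/mol: a correction of -13.3 kcal/mol. The entropy term alone comes to -11.8 kcal/mol: two molecules move and turn freely where one did, and what was vibration is now free motion; beside the entropy term stands -1.5 kcal/mol of zero-point energy and thermal enthalpy. Taking every class together, over 8,144 computed steps in which one molecule becomes two, none larger than 24 non-hydrogen atoms, the median of the corrections is -15.1 kcal/mol and four in five fall between -17.1 kcal/mol and -13.3 kcal/mol; for a step whose class is not counted, that gives: electronic reaction energy less 15.1 kcal/mol, margin 2.0 kcal/mol. That margin comes from the steps counted, most of which lose a small molecule, and does not hold for every class: many steps that split a molecule take off about 18 kcal/mol. For the 172 steps counted in this class alone the correction has a median of -13.4 kcal/mol and spans -14.3 kcal/mol to -13.1 kcal/mol in four cases of five; this step lies inside that range. On a further step of the class the estimate of the reaction energy in free energy is its electronic reaction energy less 13.4 kcal/mol, give or take 0.9 kcal/mol, that range's farthest reach from its median; the two margins come from how far the corrections scatter; the error of the level itself is in neither. Worked on this step, the rule by the count of molecules gives -23.8 kcal/mol; computed: -22.0 kcal/mol; 1.8 kcal/mol apart, inside the count's margin of 2.0 kcal/mol. With the class's median instead, -8.7 kcal/mol less 13.4 kcal/mol makes -22.1 kcal/mol, 0.1 kcal/mol away from the computed -22.0 kcal/mol, inside the class's margin of 0.9 kcal/mol; on this step the class's rule is the closer of the two.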